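`C=C[N:2]=[N+:5]=[N-:6].FC(F)(F)C[C:7]#[CH:8]>>C=C[n:2]1[n:5][n:6][cH:8][c:7]1CC(F)(F)F`

`C=C[N:2]=[N+:5]=[N-:6].COC(=O)CC[C:7]#[CH:8]>>C=C[n:2]1[n:5][n:6][cH:8][c:7]1CCC(=O)OC`

As drawn, from left to right, either reaction is a 1,3-dipolar cycloaddition of an azide to an alkyne.

The trifluoromethyl member and the (methoxycarbonyl)methyl member share one molecule: vinyl azide, a chain of three nitrogens with the vinyl group on N2, then N5 in the middle and N6 at the open end. The partner in each is a terminal alkyne: C8 carries the hydrogen and C7 carries the side chain. The bond work is the same in both reactions. Two bonds form, N2-C7 and N6-C8, and they close a five-membered ring of N2, N5, N6, C8 and C7. No bond breaks outright: the triple bond C7-C8 and the N5-N6 link of the azide both end up as bonds of the ring. The side chain starts alike in both members, with a methylene on C7. On that methylene sits the one group that is changed: a trifluoromethyl group in the trifluoromethyl member, and a (methoxycarbonyl)methyl group, which ends in a methyl ester, in the (methoxycarbonyl)methyl member. This group sits further off from the reacting atoms, with the methylene between it and C7. Each product is a triazole with the vinyl group on N2, the side chain on the neighbouring C7 and the hydrogen on C8.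

The two barriers have the same kind of zero: the separated molecules; gaps of 1.0 kcal/mol or less are left uncalled; each structure is the one optimised at B3LYP-D3(BJ)/def2-SVP, whatever the level of its energy; the barriers are given in electronic energy, in the gas phase. At B3LYP-D3(BJ)/def2-SVP, the trifluoromethyl member has a barrier of 13.9 kcal/mol and the (methoxycarbonyl)methyl member one of 12.6 kcal/mol, a gap of 1.3 kcal/mol with the (methoxycarbonyl)methyl member as the lower. For the trifluoromethyl member the barrier at B3LYP-D3(BJ)/def2-TZVP is 17.6 kcal/mol, for the (methoxycarbonyl)methyl member it is 17.0 kcal/mol; the gap, 0.6 kcal/mol, is too close to call. The trifluoromethyl member's barrier moves by +3.7 kcal/mol from B3LYP-D3(BJ)/def2-SVP to B3LYP-D3(BJ)/def2-TZVP, the (methoxycarbonyl)methyl member's by +4.4 kcal/mol: the gap (the (methoxycarbonyl)methyl member's barrier less the trifluoromethyl member's) goes from -1.3 kcal/mol to -0.6 kcal/mol and so moves by 0.7 kcal/mol. With 510 pairs of 385 reactions of this class counted, a barrier's move has a median size of 3.9 kcal/mol, a gap's move one of 0.3 kcal/mol, and eight of ten gaps move by no more than 0.7 kcal/mol; among the 267 pairs with a called gap at B3LYP-D3(BJ)/def2-SVP the order is the same at B3LYP-D3(BJ)/def2-TZVP for 217, the other way round for 1 and too close to call for 49; this pair is among those counted. If a further pair of this class is in question, carry the gap over from B3LYP-D3(BJ)/def2-SVP to B3LYP-D3(BJ)/def2-TZVP unchanged and allow 0.7 kcal/mol, which covers eight cases of ten; against a gap's 0.3 kcal/mol, a barrier's own median move is 3.9 kcal/mol: twice as much or more; these numbers leave aside how near either level comes to the truth. Worked on this pair: a move of 0.7 kcal/mol, within the allowance of 0.7 kcal/mol; the (methoxycarbonyl)methyl member has the lower barrier at B3LYP-D3(BJ)/def2-SVP; at B3LYP-D3(BJ)/def2-TZVP the two are too close to call.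

How often such an estimate holds was counted on some computed cases of the class; for further cases it may hold less often.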